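Question: how high is the barrier of the ring closure between `C=C(C)/C=C/Cl` and `C=CC(=O)C(F)(F)F`, and what does that number depend on?

Start with the structures as drawn. In `C[C:1](=[CH2:6])/[CH:9]=[CH:5]/Cl` a methyl group sits on C1, C6 is an unsubstituted methylene end, and C5 carries a chlorine atom. In `O=C(C(F)(F)F)[CH:8]=[CH2:4]` the trifluoromethyl ketone group is attached to C8, and C4 is a methylene end. C6-C8 forms and C5-C4 forms. C1-C9 rises to a double bond, while C6-C1, C9-C5 and C8-C4 each drop to a single bond. The product `CC1=C[C@@H](Cl)C[C@H](C(=O)C(F)(F)F)C1` holds a ring of six carbon atoms. At the transition state the reacting atoms form a ring of six atoms, and its shape is exo, with the ketone's carbonyl group s-cis to the C8-C4 double bond.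

The forecaster reasoned that the trifluoromethyl ketone group pulls electron density out of the alkene and should ease the encounter with the other partner. It reasoned that the methyl group on C1 would help a little, while the chlorine on C5 would slow the step somewhat. For the reaction energy the forecaster argued that trading two pi bonds for two sigma bonds should release much energy.

Every energy needs a convention: the level is ωB97M-V/def2-TZVP//B3LYP-D3(BJ)/def2-SVP in the gas phase and the energies are given in electronic energy, unless something else is named; a barrier is counted from the separated molecules. With that convention the saddle point has a barrier in electronic energy above the separated molecules at ωB97M-V/def2-TZVP//B3LYP-D3(BJ)/def2-SVP in the gas phase that comes to 16.0 kcal/mol. The blind forecast of 17.5 kcal/mol for the barrier in electronic energy above the separated molecules at ωB97M-V/def2-TZVP//B3LYP-D3(BJ)/def2-SVP in the gas phase came out 1.5 kcal/mol too high, which counts as a hit. For the whole step the calculation finds a reaction energy of -49.1 kcal/mol in electronic energy between the separate, relaxed molecules of the two sides at ωB97M-V/def2-TZVP//B3LYP-D3(BJ)/def2-SVP in the gas phase. On the energy of reaction, the blind forecast of -38.0 kcal/mol for the reaction energy in electronic energy between the separate, relaxed molecules of the two sides at ωB97M-V/def2-TZVP//B3LYP-D3(BJ)/def2-SVP in the gas phase came out 11.1 kcal/mol too high.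

Now the kind of energy. As a start, going from electronic energy to electronic energy with zero-point energy at B3LYP-D3(BJ)/def2-SVP in the gas phase raises the barrier, counted from the separated molecules, by 1.4 kcal/mol. One kind further, going from electronic energy to enthalpy at B3LYP-D3(BJ)/def2-SVP in the gas phase moves the barrier, counted from the separated molecules, by 0.8 kcal/mol, which counts as about the same. The free energy of activation is the difference in free energy between the transition state and the chosen starting point, with the thermal and entropic terms of both included. With harmonic frequencies the same saddle point has a barrier in free energy (harmonic, 1 atm) above the separated molecules at ωB97M-V/def2-TZVP//B3LYP-D3(BJ)/def2-SVP in the gas phase that comes to 30.1 kcal/mol. Treating the low modes differently leads to a barrier in free energy (low modes after Grimme, 1 atm) above the separated molecules at ωB97M-V/def2-TZVP//B3LYP-D3(BJ)/def2-SVP in the gas phase that comes to 31.4 kcal/mol. Changing the standard state of the harmonic value yields a barrier in free energy (harmonic, 1 M) above the separated molecules at ωB97M-V/def2-TZVP//B3LYP-D3(BJ)/def2-SVP in the gas phase that comes to 28.2 kcal/mol.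

Last, the starting point of the count. The two partners can form a complex, and from it the step has a barrier in electronic energy above the complex of the two partners at ωB97M-V/def2-TZVP//B3LYP-D3(BJ)/def2-SVP in the gas phase that comes to 19.5 kcal/mol. In free energy the same zero gives a barrier in free energy (harmonic, 1 M) above the complex of the two partners at ωB97M-V/def2-TZVP//B3LYP-D3(BJ)/def2-SVP in the gas phase that comes to 22.1 kcal/mol. At the level of the geometry, counted from the complex of the two partners the barrier in electronic energy at B3LYP-D3(BJ)/def2-SVP in the gas phase is 5.9 kcal/mol higher than counted from the separated molecules. The depth of the complex is no sharp number here: in a double-zeta basis close partners borrow each other's basis functions, and that lowers both the complex and the transition state by a few kcal/mol against the separated molecules.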